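I begin with the drawings. `C[NH:10]O.[O:1]=[N:2][NH2:3]>>C[N:10](O)[N:2]([OH:1])[NH2:3]` is the first reaction. `C#[C:5][O:11]C(C)(C)C.[O:12]=[CH2:4]>>C#[C:5][O:12][CH2:4][O:11]C(C)(C)C` is the second reaction. Which stands higher, the barrier for adding the nitrogen-hydrogen bond of a hydroxylamine across a nitroso group, or the barrier for moving an alkyne carbon from the oxygen of a tert-butyl ether to the oxygen of formaldehyde, and how does the gap between them change from electronic energy to free energy?

I take the hydroxylamine reaction now. One reactant is the hydroxylamine. Its nitrogen, N10, carries a methyl group, a hydroxyl group and one hydrogen, H10. The other reactant has a nitroso group on an amino group. N2 holds a double bond to O1 and a single bond to the amino nitrogen N3. Now I ask what must change. N10 has to reach N2. N10-N2 forms. H10 has to reach O1. H10-O1 forms. N10-H10 breaks. That makes two bonds formed and one broken. N2-O1 drops to a single bond. At the transition state N10, H10, O1 and N2 form a ring of four atoms. N3 sits outside that ring, joined to N2. I check the product. N2 now carries three single bonds, to N10, to O1 and to N3. O1 is a hydroxyl oxygen holding the former H10. N10 still has its methyl group and its own hydroxyl group. The product has a nitrogen-nitrogen link that was absent at the start, and one extra hydroxyl group. Nothing happens at the methyl carbon. The hydrogens of the methyl group, the hydroxyl group and the amino group stay off the list of changing bonds.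

On to the ether reaction. One reactant is the ether. O11 carries a tert-butyl group on one side and C5 on the other. C5 is the inner carbon of a terminal alkyne. The other reactant is formaldehyde, with a double bond from C4 to O12. Again I ask what must change. O11 has to reach C4. C4-O11 forms. C5 has to reach O12. O12-C5 forms. O11-C5 breaks. Again that makes two bonds formed and one broken. C4-O12 drops to a single bond. At the transition state C4, O11, C5 and O12 form a ring of four atoms. I check the product. C4 now sits between O11 and O12. O11 keeps its tert-butyl group. O12 holds C5, and the triple bond stands as drawn. The new chain runs alkyne, oxygen, methylene, oxygen, tert-butyl group. The hydrogens here sit on the tert-butyl group, on the alkyne end and on the methylene carbon, and they all stay off the list of changing bonds.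

Now I lay one account over the other. Both reactions open a double bond to oxygen. Both put a new bond on each end of it. In both, the attacking atom gives up one single bond. Every atom drawn on the left stands on the right. The moving atom differs. In the hydroxylamine reaction it is H10, going from N10 to O1. In the ether reaction it is C5, going from O11 to O12, and it carries its alkyne along. The opened double bond differs as well: nitrogen to oxygen in one drawing, carbon to oxygen in the other. The groups differ too: amino, methyl and hydroxyl groups in one, a tert-butyl group and an alkyne in the other.

I set the two drawings beside each other, and one or more of the bonds that form or break in the first reaction end at a hydrogen atom, in the second reaction none does; both start from two molecules and end as one; the two are paired because their electronic barriers lie within 5.0 kcal/mol, their heavy atoms within three, they share no molecule and are not of one class. All barriers here stand at ωB97M-V/def2-TZVP on geometries from B3LYP-D3(BJ)/def2-SVP in the gas phase; each barrier is counted from the separated molecules. Zero-point and thermal terms come from a frequency calculation at B3LYP-D3(BJ)/def2-SVP, at 298.15 K. From electronic energy to free energy, the first reaction's barrier in kcal/mol reads 50.3 (electronic energy), 48.5 (zero-point energy added), 47.8 (enthalpy), 59.7 (free energy, harmonic, 1 atm), 58.1 (free energy, low modes after Grimme, 1 M). The barrier of the second reaction, kind by kind, in kcal/mol: 54.8 (electronic energy), 56.5 (with zero-point energy), 55.4 (enthalpy), 68.0 (free energy, harmonic, 1 atm), 66.2 (free energy, low modes after Grimme, 1 M). From 1 atm to 1 M both free-energy barriers fall by 1.9 kcal/mol at 298.15 K (RT ln 24.46): in each reaction two molecules become one saddle point. Apart from the standard state, the last step moves the first reaction's barrier by about +0.2 and the second's by about +0.1 kcal/mol: the low modes' treatment after Grimme.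

In electronic energy the second reaction's barrier is the higher by 4.5 kcal/mol, in free energy (low modes after Grimme, 1 M) by 8.1 kcal/mol: the gap has grown by 3.6 kcal/mol. Zero-point energy changes the first reaction's barrier less the second's by -3.5, the step to enthalpy by +0.4, the step to free energy by -0.7 and the last step by +0.2 kcal/mol; a plus raises the first reaction's barrier against the second's. No other step moves the gap as far as zero-point energy does; among pairs of this kind (a hydrogen at the changing bonds in one reaction alone; both from two molecules to one) chosen as this one is, computed alike, in which one step leads at all, it is that step in 57 of every 100. Zero-point energy shifts the first reaction's barrier by -1.8 and the second reaction's by +1.7 kcal/mol; the lower of the two steps is the first reaction's.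

N10-H10 sits in the hydroxylamine, on the nitrogen that also bears the methyl and hydroxyl groups. As drawn, the first reaction starts with seven bonds to hydrogen, the second with twelve. Above 2,500 cm-1 the first reaction has seven modes in the two separate molecules and six at the saddle point, the second twelve and twelve; in both the first count equals the number of bonds to hydrogen atoms; in the first reaction one bond to hydrogen breaks, N10-H10, and one such mode is missing at the saddle point; in the second reaction none breaks and none is missing. The modes above 2,500 cm-1 move the first reaction's barrier by -5.2 and the second's by +0.2 kcal/mol: the first reaction's part is the lower; all other modes together move the first's by +3.4 and the second's by +1.5 kcal/mol. The zero-point step is the lower where a hydrogen is among the atoms whose bonds form or break, as in 67 of 100 pairs of this kind; here every pair of the kind is counted, whichever step leads, and only the two zero-point steps are compared. The modes above 2,500 cm-1 are the stretches of the bonds to hydrogen; in the first reaction the hydrogen whose bond breaks has no such stretch at the saddle point, and that stretch's zero-point energy comes off the barrier; of the gap of 5.4 kcal/mol that the modes above 2,500 cm-1 put between the two zero-point steps, all other modes together close 1.9 kcal/mol again.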